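What sits on the reacting atoms of `C/[CH:4]=[N+:1](/C)[O-:7].CO[C:9]#[CH:3]>>CO[C:9]1=[CH:3][C@H:4](C)[N:1](C)[O:7]1`? C4 carries a methyl group and a hydrogen and is double-bonded to N1. N1 carries a methyl group and O7, with the formal positive charge on N1 and the formal negative charge on O7. In the second molecule C3 and C9 share a triple bond; C3 is terminal and bears a hydrogen, and C9 bears the methoxy group.

As drawn, from left to right, this step is a 1,3-dipolar cycloaddition of a nitrone to an alkyne.

Which bonds change? C4-C3 forms and O7-C9 forms, so a ring of five atoms closes, and C4-N1 drops to a single bond. The drawn ring keeps a double bond between C3 and C9, with the methoxy group on C9 beside O7.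

What could one foresee from these structures? The forecaster reasoned that the alkyne would be a relatively poor partner. It reasoned that the methoxy group would raise the alkyne's filled orbital and sharpen its polarization. The forecaster concluded that the interaction with the nitrone's empty orbital would be reasonably good. The methyl groups on C4 and N1 were thought by the forecaster to add a small cost. For the energy of the whole step, the forecaster reasoned that turning the triple bond and the carbon-nitrogen double bond into single bonds and a ring double bond would release energy. It expected the ring and the weak nitrogen-oxygen single bond to hand some back, but it still expected a clearly downhill balance.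

How high is the saddle point? Unless the sentence names something else, read every energy as electronic energy at ωB97M-V/def2-TZVP on geometries from B3LYP-D3(BJ)/def2-SVP in the gas phase and every barrier as measured from the separated molecules. The calculation finds a barrier that comes to 12.7 kcal/mol in electronic energy above the separated molecules at ωB97M-V/def2-TZVP//B3LYP-D3(BJ)/def2-SVP in the gas phase. The blind forecast of 14.0 kcal/mol for the barrier in electronic energy above the separated molecules at ωB97M-V/def2-TZVP//B3LYP-D3(BJ)/def2-SVP in the gas phase lies 1.3 kcal/mol over the calculated value and counts as a hit.

What becomes of that figure in other kinds of energy? Zero-point energy brings a barrier that comes to 13.9 kcal/mol in electronic energy with zero-point energy above the separated molecules at ωB97M-V/def2-TZVP//B3LYP-D3(BJ)/def2-SVP in the gas phase. Enthalpy brings a barrier that comes to 13.3 kcal/mol in enthalpy above the separated molecules at ωB97M-V/def2-TZVP//B3LYP-D3(BJ)/def2-SVP in the gas phase.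

The free energy of activation is the difference in Gibbs free energy between the saddle point and the starting state, the quantity that enters the rate of a step. The computed value is a barrier that comes to 26.4 kcal/mol in free energy (harmonic, 1 atm) above the separated molecules at ωB97M-V/def2-TZVP//B3LYP-D3(BJ)/def2-SVP in the gas phase. The treatment of low modes yields a barrier that comes to 26.8 kcal/mol in free energy (low modes after Grimme, 1 atm) above the separated molecules at ωB97M-V/def2-TZVP//B3LYP-D3(BJ)/def2-SVP in the gas phase. The other standard state yields a barrier that comes to 24.5 kcal/mol in free energy (harmonic, 1 M) above the separated molecules at ωB97M-V/def2-TZVP//B3LYP-D3(BJ)/def2-SVP in the gas phase. Both treatments at once yield a barrier that comes to 24.9 kcal/mol in free energy (low modes after Grimme, 1 M) above the separated molecules at ωB97M-V/def2-TZVP//B3LYP-D3(BJ)/def2-SVP in the gas phase.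

From where is the climb counted? The two partners also form a complex, a minimum at the reactant end of the path. That minimum serves as a second zero, with a barrier that comes to 19.2 kcal/mol in electronic energy above the complex of the two partners at ωB97M-V/def2-TZVP//B3LYP-D3(BJ)/def2-SVP in the gas phase. The same zero carries a barrier that comes to 22.4 kcal/mol in free energy (harmonic, 1 atm) above the complex of the two partners at ωB97M-V/def2-TZVP//B3LYP-D3(BJ)/def2-SVP in the gas phase.

Where does the step lead?

The step has a reaction energy of -52.0 kcal/mol in electronic energy between the minima at the two ends of the path at ωB97M-V/def2-TZVP//B3LYP-D3(BJ)/def2-SVP in the gas phase.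

It also has a reaction energy of -48.0 kcal/mol in electronic energy between the minima at the two ends of the path at B3LYP-D3(BJ)/def2-SVP in the gas phase.

The separate molecules show a reaction energy of -60.3 kcal/mol in electronic energy between the separate, relaxed molecules of the two sides at ωB97M-V/def2-TZVP//B3LYP-D3(BJ)/def2-SVP in the gas phase.

The blind forecast of -41.0 kcal/mol for the reaction energy in electronic energy between the separate, relaxed molecules of the two sides at ωB97M-V/def2-TZVP//B3LYP-D3(BJ)/def2-SVP in the gas phase lies 19.3 kcal/mol over the calculated value.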